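In `CC(C)[C:6]#[N+:9][O-:2].c1csc([C:8]#[CH:4])c1>>CC(C)[c:6]1[n:9][o:2][c:8](-c2cccs2)[cH:4]1` two bonds have to be made, C6-C4 and O2-C8, and no bond is drawn as broken outright. The left partner carries an isopropyl group on C6, which is triply bonded to N9; N9 bears the positive formal charge and O2, bonded to it, the negative one. In the right partner a triple bond joins C4, which carries a hydrogen, to C8, which carries a thiophene ring through a carbon next to sulfur. The drawn product holds C6, N9, O2, C8 and C4 in a five-membered ring, with the isopropyl group on C6 and the thiophene ring on C8.

As drawn, from left to right, this step is a 1,3-dipolar cycloaddition of a nitrile oxide to an alkyne.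

The saddle point and the minima on both sides were optimised at B3LYP-D3(BJ)/def2-SVP, and at the saddle point the reacting atoms form a ring of five atoms. Two questions are open. How high does this saddle point lie, and how much energy does the whole step release? And how far does each answer differ when the energies are taken at other levels on these same structures?

Here the level is B3LYP-D3(BJ)/def2-SVP in the gas phase, energies are told in electronic energy and a barrier is measured from the separated molecules, save where something else is named. The calculation gives a barrier of 9.6 kcal/mol in electronic energy above the separated molecules at B3LYP-D3(BJ)/def2-SVP in the gas phase. For the whole step it returns a reaction energy that comes to -82.1 kcal/mol in electronic energy between the separate, relaxed molecules of the two sides at B3LYP-D3(BJ)/def2-SVP in the gas phase.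

The next level keeps the basis set and takes another functional, and it yields a barrier of 9.8 kcal/mol in electronic energy above the separated molecules at PBE0-D3(BJ)/def2-SVP//B3LYP-D3(BJ)/def2-SVP in the gas phase. The step as a whole then has a reaction energy that comes to -89.8 kcal/mol in electronic energy between the separate, relaxed molecules of the two sides at PBE0-D3(BJ)/def2-SVP//B3LYP-D3(BJ)/def2-SVP in the gas phase. With B3LYP-D3(BJ)/def2-SVP as the reference, PBE0-D3(BJ)/def2-SVP//B3LYP-D3(BJ)/def2-SVP moves the barrier, counted from the separated molecules, by no more than 0.2 kcal/mol, in electronic energy in the gas phase: the two values count as about the same.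

What happens when that functional stays and the basis set is exchanged? This pairing comes out at a barrier of 12.2 kcal/mol in electronic energy above the separated molecules at PBE0-D3(BJ)/def2-TZVP//B3LYP-D3(BJ)/def2-SVP in the gas phase. Its counterpart for the whole step is a reaction energy that comes to -85.6 kcal/mol in electronic energy between the separate, relaxed molecules of the two sides at PBE0-D3(BJ)/def2-TZVP//B3LYP-D3(BJ)/def2-SVP in the gas phase. With B3LYP-D3(BJ)/def2-SVP as the reference, PBE0-D3(BJ)/def2-TZVP//B3LYP-D3(BJ)/def2-SVP gives a barrier, counted from the separated molecules, that is 2.6 kcal/mol higher, in electronic energy in the gas phase.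

A third functional now enters, paired with two basis sets of its own. The first pairing provides a barrier of 13.5 kcal/mol in electronic energy above the separated molecules at M06-2X/6-31G(d)//B3LYP-D3(BJ)/def2-SVP in the gas phase, and for the whole step it provides a reaction energy that comes to -88.4 kcal/mol in electronic energy between the separate, relaxed molecules of the two sides at M06-2X/6-31G(d)//B3LYP-D3(BJ)/def2-SVP in the gas phase. With B3LYP-D3(BJ)/def2-SVP as the reference, M06-2X/6-31G(d)//B3LYP-D3(BJ)/def2-SVP gives a barrier, counted from the separated molecules, that is 3.9 kcal/mol higher, in electronic energy in the gas phase.

The second pairing assigns this saddle point a barrier of 15.4 kcal/mol in electronic energy above the separated molecules at M06-2X/6-311+G(d,p)//B3LYP-D3(BJ)/def2-SVP in the gas phase. The step as a whole receives a reaction energy that comes to -81.4 kcal/mol in electronic energy between the separate, relaxed molecules of the two sides at M06-2X/6-311+G(d,p)//B3LYP-D3(BJ)/def2-SVP in the gas phase. With B3LYP-D3(BJ)/def2-SVP as the reference, M06-2X/6-311+G(d,p)//B3LYP-D3(BJ)/def2-SVP gives a barrier, counted from the separated molecules, that is 5.8 kcal/mol higher, in electronic energy in the gas phase.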